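`COC(=O)[CH:5]=[N+:7]=[N-:9].C[C:3](C)=[S:4]`

The ring in which the bonds change has five members, C5, N7, N9, C3 and S4, and it stands on the product side of the step `COC(=O)[CH:5]=[N+:7]=[N-:9].C[C:3](C)=[S:4]>>COC(=O)[C@@H:5]1[N:7]=[N:9][C:3](C)(C)[S:4]1`. The step drawn here, read from left to right, is a 1,3-dipolar cycloaddition of a diazo compound to a thiocarbonyl group. The left side holds two separate molecules. One of them, `COC(=O)[CH:5]=[N+:7]=[N-:9]`, is methyl diazoacetate, an open chain that ends in the three atoms C5, N7 and N9, with a formal positive charge on N7 and a formal negative charge on N9. C5 carries the methyl ester group and one hydrogen. The other molecule, `C[C:3](C)=[S:4]`, is a thioketone, in which C3 bears two methyl groups and a double bond to S4. The right side holds one molecule, `COC(=O)[C@@H:5]1[N:7]=[N:9][C:3](C)(C)[S:4]1`, a ring compound with sulfur and two nitrogen atoms among its ring members. Two bonds form. C5-S4 is a new bond between the diazo carbon and the sulfur of the thioketone. N9-C3 is a new bond between the terminal nitrogen and the thiocarbonyl carbon. The C5-N7 double bond drops to a single bond, and the S4-C3 double bond drops to a single bond. No atom is lost from either molecule. The formal charges on N7 and N9 are absent from the product. With its new bond to S4, C5 is a stereocentre, drawn in one configuration. A reaction energy here is the product side's energy less the reactant side's, taken between the separate, relaxed molecules of the two sides; in this class two molecules become one; a single level serves throughout, B3LYP-D3(BJ)/def2-SVP in the gas phase, for geometries and harmonic frequencies too. For this step the calculation gives a reaction energy of -23.5 kcal/mol in electronic energy and of -19.5 kcal/mol with zero-point energy: its correction is +4.0 kcal/mol. Zero-point energy is what vibrations hold even at absolute zero; one molecule made from two has more vibrations than the two had together. Leaving the class aside and counting all 22,029 computed steps in which two molecules become one, none larger than 28 non-hydrogen atoms, the median correction is +4.5 kcal/mol, four in five from +3.4 kcal/mol to +5.6 kcal/mol; for a similar step of a class not counted here: add 4.5 kcal/mol to its electronic reaction energy; margin 1.1 kcal/mol. That margin comes from the classes counted, most of them cycloadditions, and holds less often outside them. Set apart as this class, 71 counted steps show a median correction of +4.0 kcal/mol, with +3.4 kcal/mol to +4.7 kcal/mol for four in five; this step lies inside that range. To estimate the reaction energy with zero-point energy of a further step of this class, add 4.0 kcal/mol to its electronic reaction energy and allow 0.7 kcal/mol (how far that range reaches from its median); the two margins come from how far the corrections scatter; the error of the level itself is in neither. The coarser rule, worked on this step, gives -19.0 kcal/mol where the calculation has -19.5 kcal/mol: 0.5 kcal/mol apart, inside the coarser rule's margin of 1.1 kcal/mol. With the class's median, -23.5 kcal/mol plus 4.0 kcal/mol, the estimate for this step, -19.5 kcal/mol, meets the computed value to the tenth; on this step the class's rule is the closer of the two.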